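`[C:2](=[O:4])([c:6]1[cH:1]c(C(C)C)on1)[N:7]([c:3]1cc(c(F)cc1)Cl)[CH3:5]`

The part that moves is C2-N7, the bond from the carbonyl carbon C2 to the amide nitrogen N7:

`[C:2](=[O:4])([c:6]1[cH:1]c(C(C)C)on1)[N:7]([c:3]1cc(c(F)cc1)Cl)[CH3:5]`

The step is a turn about the carbon-nitrogen bond in an N-aryl amide. N7 also carries the methyl C5 and, through C3, an aryl ring bearing a fluorine and a chlorine, while C2 is bonded to C6 of an isoxazole ring with an isopropyl group on its far side. C5 and C3 trade places: C5 is on the side of O4 in the form it leaves, C3 in the form it reaches. The source of both geometries and energies is a neural network potential named OrbMol v2.

The forecaster read C2-N7 as a tertiary amide bond held by donation from the nitrogen lone pair into the carbonyl, and judged that turning it broke that overlap. The mildly electron-poor aryl ring, with its halogens, drew the lone pair a little away, which put the barrier below that of a simple dialkyl amide, while the electron-poor isoxazole made C2 demand donation and stiffened the bond a little. The gas phase gave the polar starting form no extra stabilisation, and the forecaster took that as one more reason to keep the barrier down. For the start, the forecaster placed the methyl C5 beside O4 with the aryl ring turned and stacked opposite the isoxazole, the usual shape for methyl anilides, which avoided repulsion between the carbonyl oxygen and the ring's pi cloud or lone pairs. The end, with the aryl beside O4 and the methyl against the isoxazole where C6 and C1 crowded C5, looked less stable, though relief of the ring-to-ring contact offset part of that. At the saddle, the forecaster had the nitrogen pyramidalising and the conjugation lost, which stretched C2-N7 towards a single bond.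

The potential was fitted to ωB97M-V in def2-TZVPD. Read the turn against O4, the carbonyl oxygen on C2. The torsion angle O4-C2-N7-C5 goes from about 0° in the form it leaves to 110° at the transition state and to about 175° in the form it reaches. In the form it leaves the torsion angle O4-C2-N7-C3 is about -160°, at the saddle point -104°, in the form it reaches about -10°. At the transition state both groups on N7 lean away from O4, one on each face of the carbonyl plane. C2-N7 is 1.36 Å in the form it leaves, 1.43 Å in the transition state and 1.37 Å in the form it reaches. On the axis at the transition state the forecaster named 1.44 Å, which is 0.01 Å too long. The total of the bond angles around N7 goes from 358° in the form it leaves to about 350° at the saddle and to 360° in the form it reaches. C2-O4 goes from 1.22 Å through 1.20 Å at the transition state to 1.22 Å, and C2-C6 goes from 1.50 Å through 1.49 Å in the transition state to 1.50 Å. The group joined through C6-C2 turns as well: the tilt about C6-C2, counted from flat, moves from about 30° through about 0° at the saddle to about 30°. Just one of the two paths over the top was followed.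

Now the energies. Gas-phase electronic energy is meant, counted from the starting form. The path has a barrier of 13.2 kcal/mol. The barrier is that of a single starting conformer. The same profile holds a barrier of 11.3 kcal/mol for the way back, and the second minimum sits 1.9 kcal/mol above the first. The forecast of 14.0 kcal/mol for the barrier proved 0.8 kcal/mol too high. On end minus start the forecaster gave 2.0 kcal/mol, which is 0.1 kcal/mol too high.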